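`C[C:7](=[CH2:4])/[CH:1]=[CH:6]/Cl.O=[N+]([O-])[C:9]#[C:8]C(F)(F)F`

Which bonds have to be made and broken among C4, C6, C8 and C9 in this reaction? `C[C:7](=[CH2:4])/[CH:1]=[CH:6]/Cl.O=[N+]([O-])[C:9]#[C:8]C(F)(F)F>>C[C:7]1=[CH:1][C@H:6](Cl)[C:9]([N+](=O)[O-])=[C:8](C(F)(F)F)[CH2:4]1`

As drawn, from left to right, this step is a Diels-Alder reaction with an alkyne as the dienophile.

What do you have on the left? The diene is `[CH2:4]=[C:7](C)/[CH:1]=[CH:6]/Cl`, a chain of four carbons in the order C4, C7, C1, C6, with double bonds C4-C7 and C1-C6 and a single bond C7-C1 between them. C4 is a methylene end with two hydrogens, C7 carries a methyl group, C1 carries one hydrogen, and C6, the other end, carries one hydrogen and a chlorine atom. The alkyne is `O=[N+]([O-])[C:9]#[C:8]C(F)(F)F`: C8 and C9 share a triple bond, C8 bears a trifluoromethyl group and C9 bears a nitro group.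

And on the right? The product is the single molecule `C[C:7]1=[CH:1][C@H:6](Cl)[C:9]([N+](=O)[O-])=[C:8](C(F)(F)F)[CH2:4]1`, with a ring of six carbons running C7, C1, C6, C9, C8, C4. Which bonds are new? Two bonds form: C4-C8 joins the methylene end to the carbon with the trifluoromethyl group, and C6-C9 joins the chlorine-bearing end to the carbon with the nitro group. Which bonds are gone? None breaks outright, and you lose multiple bonding instead. C4-C7 drops to a single bond, and so does C1-C6. C7-C1 rises to a double bond. C8-C9, triple on the left, is double on the right. C6 is a stereocentre in the product, bonded to hydrogen, chlorine, C1 and C9, and it is drawn with one defined configuration.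

The comparison is of electronic energies in the gas phase; reaction energies are differences between the separate, relaxed molecules of the two sides; one set of geometries, optimised at B3LYP-D3(BJ)/def2-SVP, serves both levels.

The reaction energy of this step is -86.4 kcal/mol at B3LYP-D3(BJ)/def2-SVP, -77.4 kcal/mol at B3LYP-D3(BJ)/def2-TZVP, a shift of +9.0 kcal/mol.

Over 393 counted steps of this class, the shift has a median of +7.1 kcal/mol, eight of ten from +5.3 kcal/mol to +9.3 kcal/mol; this step is among those counted and lies inside that span.

For a further step in this class, the estimate of the reaction energy at B3LYP-D3(BJ)/def2-TZVP is the value at B3LYP-D3(BJ)/def2-SVP plus 7.1 kcal/mol; 2.2 kcal/mol is the margin (how far that span reaches from its median); such a margin covers the move from one level to the other and says nothing of the error left at the second.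

This step by the rule: -86.4 kcal/mol plus 7.1 kcal/mol comes to -79.3 kcal/mol, where B3LYP-D3(BJ)/def2-TZVP gives -77.4 kcal/mol; the difference, 1.9 kcal/mol, is inside the margin; taken over unchanged, the value at B3LYP-D3(BJ)/def2-SVP would lie 9.0 kcal/mol from the one at B3LYP-D3(BJ)/def2-TZVP.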